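Before anything is claimed about these reactions, what is drawn? Take the nitro member as it stands: `O=[N+]([O-])/[CH:9]=[CH:6]/[CH:2]=[CH2:7].Fc1c(F)c(F)c(C[CH:5]=[O:8])c(F)c1F>>O=[N+]([O-])[C@H:9]1[CH:6]=[CH:2][CH2:7][O:8][C@H:5]1Cc1c(F)c(F)c(F)c(F)c1F`. C9 is the diene terminus that carries the nitro group, C6 and C2 lie inside the diene, and C7 at the other terminus is a bare methylene end. The aldehyde `[O:8]=[CH:5]Cc1c(F)c(F)c(F)c(F)c1F` supplies C5 and O8. C5 is the carbonyl carbon and bears a methylene linked to a pentafluorophenyl ring, and O8 is the carbonyl oxygen. Two bonds form, C9-C5 and C7-O8, and they close a ring of six atoms in the product `O=[N+]([O-])[C@H:9]1[CH:6]=[CH:2][CH2:7][O:8][C@H:5]1Cc1c(F)c(F)c(F)c(F)c1F`. In the same step C5-O8 drops to a single bond, C9-C6 and C2-C7 each drop to a single bond, and C6-C2 rises to a double bond.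

What differs between the members? Only the group on C9: the diene is `[CH2:7]=[CH:2]/[CH:6]=[CH:9]/Br` in the bromo member, `[CH2:7]=[CH:2]/[CH:6]=[CH:9]/C` in the methyl member and `[CH2:7]=[CH:2]/[CH:6]=[CH:9]/C(F)(F)F` in the trifluoromethyl member. The aldehyde stays the same in all four. Sorted by the atom bonded to C9, the methyl and trifluoromethyl members attach a carbon, the bromo member a halogen, and the nitro member a nitrogen with a formal positive charge. In every member the varied group stands directly on a reacting atom, and C7 and O8 keep the same neighbours throughout.

From these drawings alone, what should the barriers do? The forecaster reasoned that electrons would flow from the diene toward the carbonyl carbon. It expected the barrier to fall as the diene grew richer and to rise as it grew poorer. The methyl group was thought to be a mild donor and should give the richest diene. The forecaster argued that bromine would withdraw inductively and give density back through its lone pairs, so that bromo should sit a little above methyl. The trifluoromethyl group should withdraw with no such return and should raise the barrier clearly. The nitro group should be the worst of the four, since it would pull density out of C9 both inductively and by conjugation. The forecaster reasoned that an electron-poor diene would then face an electron-poor aldehyde. The forecaster expected the barriers to rise in the order methyl, bromo, trifluoromethyl, nitro.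

A barrier means nothing until its terms are fixed. In this text, unless something else is named, barriers are counted from the separated molecules and given in electronic energy, in the gas phase, at ωB97M-V/def2-TZVP//B3LYP-D3(BJ)/def2-SVP. How high, then, is each barrier? The blind forecast that the barriers would rise in the order the methyl member, the bromo member, the trifluoromethyl member and the nitro member does not hold: in rising order of the barrier in electronic energy above the separated molecules at ωB97M-V/def2-TZVP//B3LYP-D3(BJ)/def2-SVP in the gas phase: the nitro member, 21.6 kcal/mol; the trifluoromethyl member, 23.2 kcal/mol, and the bromo member, 23.6 kcal/mol, and the methyl member, 24.0 kcal/mol, about the same. How wide is the whole spread? The series spans a range of 2.4 kcal/mol between the lowest and the highest value of the barrier in electronic energy above the separated molecules at ωB97M-V/def2-TZVP//B3LYP-D3(BJ)/def2-SVP in the gas phase in the series. Does a span of that size depend on the method? Beside it stands a range of 2.4 kcal/mol between the lowest and the highest value of the barrier in electronic energy above the separated molecules at B3LYP-D3(BJ)/def2-SVP in the gas phase in the series.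

Does the reaction energy move with the barrier from member to member? In rising order of the reaction energy in electronic energy between the separate, relaxed molecules of the two sides at ωB97M-V/def2-TZVP//B3LYP-D3(BJ)/def2-SVP in the gas phase: the bromo member, -29.9 kcal/mol; the trifluoromethyl member, -27.3 kcal/mol, and the methyl member, -27.2 kcal/mol, and the nitro member, -26.6 kcal/mol, about the same.

The saddle points remain to be examined, and the terms for them need fixing too. Here, bond orders are Wiberg bond orders in the IAO basis and charges are IAO charges, at B3LYP-D3(BJ)/def2-SVP. Where on the path does each saddle point stand? The transition state is central in all four members. How far have the new bonds come in each case? The two forming bonds have made 44% of their change in bond order on average at the transition state of the nitro member, and the two forming bonds have made 44% of their change in bond order on average at the transition state of the bromo member. Next, the two forming bonds have made 44% of their change in bond order on average at the transition state of the trifluoromethyl member, and the two forming bonds have made 43% of their change in bond order on average at the transition state of the methyl member.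

Are the two bonds changing evenly? The calculation has a synchronicity of 0.89 at the transition state of the methyl member and a synchronicity of 0.94 at the transition state of the bromo member. The other two members come out with a synchronicity of 0.97 at the transition state of the trifluoromethyl member and a synchronicity of 0.97 at the transition state of the nitro member. At the transition state of the nitro member, C7-O8 and C9-C5 are about equally far along.

What of the atom that carries the varied group? In rising order of the charge on C9 at the transition state: the trifluoromethyl member, -0.23 e, and the bromo member, -0.22 e, about the same; the nitro member, -0.14 e, and the methyl member, -0.13 e, about the same. The carbonyl carbon across from it shows 0.16 e on C5 at the transition state of the methyl member and 0.17 e on C5 at the transition state of the bromo member. The same atom shows 0.18 e on C5 at the transition state of the trifluoromethyl member and 0.19 e on C5 at the transition state of the nitro member.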